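Around the reacting atoms of `C[N-:2][N+:7]#[C:9]C(F)(F)F`, N2 carries a methyl group and the formal negative charge, N7 carries the formal positive charge and no substituent, and C9 carries a trifluoromethyl group. In `CN(C)[CH:5]=[CH2:4]`, C5 carries a dimethylamino group and one hydrogen, while C4 is a methylene end with two hydrogens. The whole step is drawn as `C[N-:2][N+:7]#[C:9]C(F)(F)F.CN(C)[CH:5]=[CH2:4]>>CN(C)[C@@H:5]1[N:2](C)[N:7]=[C:9](C(F)(F)F)[CH2:4]1`. The step drawn here, read from left to right, is a 1,3-dipolar cycloaddition of a nitrile imine to an alkene.

The three-atom chain of the nitrile imine runs N2, N7, C9, with N7 in the middle, joined to N2 by a single bond and to C9 by a triple bond. The alkene brings two atoms, C4 and C5, joined by a double bond. The two ends of the chain meet the two alkene carbons: C9 pairs with C4, and N2 pairs with C5. Two bonds form, C9-C4 and N2-C5. C4-C5 drops to a single bond. C9-N7, a triple bond on the left, is drawn as a double bond on the right. N2-N7 is drawn as a single bond on both sides of the arrow. The product is a neutral five-membered ring with both formal charges gone: C9 bears the trifluoromethyl group and its new bond to the methylene C4, N2 bears its methyl group and its new bond to C5, and C5, with its hydrogen and dimethylamino group, is a new stereocentre, drawn as one configuration.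

Electronic energies in the gas phase, barriers from the complex of the two partners; both levels on geometries from B3LYP-D3(BJ)/def2-SVP. The two molecules first bind to a complex that lies 2.0 kcal/mol below them at B3LYP/def2-SVP; from the separated molecules the saddle point stands at 1.4 kcal/mol: the barriers here count from the complex, where the climb starts. One caution: in a basis of this size each partner borrows the other's basis functions once the two are close, which lowers the complex and the transition state by a few kcal/mol against the separated molecules (basis-set superposition). -1.5 kcal/mol: by so much this step's barrier moves from B3LYP/def2-SVP, 3.4 kcal/mol, to B3LYP-D3(BJ)/def2-SVP, 1.9 kcal/mol. Over 285 steps of the class, computed alike, that change has a median of -2.2 kcal/mol; its middle eight tenths run from -3.2 kcal/mol to -1.2 kcal/mol: this step lies inside that span. For a next step of this class computed alike: add the class's median to the barrier at B3LYP/def2-SVP and allow for 1.0 kcal/mol: in eight of ten or more of these steps the sum lay that near the barrier at B3LYP-D3(BJ)/def2-SVP. This step's own sum, 1.2 kcal/mol, misses its barrier at B3LYP-D3(BJ)/def2-SVP by 0.7 kcal/mol: within the allowance; taken as it is, the barrier at B3LYP/def2-SVP misses that at B3LYP-D3(BJ)/def2-SVP by 1.5 kcal/mol; this step is one of the 285 steps counted.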